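`C/C(Br)=[C:1]1/[CH2:5][C:3](=O)[O:4]1`

Start with what is drawn. C1 sits in a four-membered ring with C5, C3 and O4: C5 is a methylene group, C3 is the carbonyl carbon, and O4 is the ring oxygen that joins C3 back to C1. Outside the ring, C1 carries a double bond to a carbon bearing a methyl group and a bromine.

The reaction as drawn: `C/C(Br)=[C:1]1/[CH2:5][C:3](=O)[O:4]1>>CC(Br)=[C:1]=[CH2:5].O=[C:3]=[O:4]`. The ring bonds C5-C3 and O4-C1 break. C5-C1 rises to a double bond, and C3-O4 rises to a double bond. As drawn, from left to right, this step is a loss of carbon dioxide from a 4-alkylidene beta-lactone to an allene.

The forecaster reasoned that opening the small ring would release energy stored in the ring and at the exocyclic double bond on C1. It judged carbon dioxide an extremely stable fragment to leave. It expected the cumulated double bonds of the allene to pay some of that energy back. The forecaster concluded that the step should run clearly downhill but by no dramatic amount.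

For the barrier, the forecaster reasoned that O4-C1 would break ahead of C5-C3. It expected negative charge on the oxygen and positive charge on C1. It thought a vinylic C1 would carry that charge poorly. It expected the developing allene and the ring opening to help, and that the bromine might donate weakly to the neighbouring positive charge. The forecaster judged that the barrier should sit somewhat below that of a plain saturated lactone.

What follows is electronic energy at ωB97M-V/def2-TZVP on geometries from B3LYP-D3(BJ)/def2-SVP in the gas phase wherever nothing else is named, with each barrier counted from the reactant at its lowest located minimum. The calculation arrives at a 52.4 kcal/mol barrier in electronic energy above the reactant at its lowest located minimum at ωB97M-V/def2-TZVP//B3LYP-D3(BJ)/def2-SVP in the gas phase. The blind forecast of 37.0 kcal/mol for the barrier in electronic energy above the reactant at its lowest located minimum at ωB97M-V/def2-TZVP//B3LYP-D3(BJ)/def2-SVP in the gas phase lies 15.4 kcal/mol under the calculated value.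

Zero-point energy is the next term, and with it the step shows a 49.5 kcal/mol barrier in electronic energy with zero-point energy above the reactant at its lowest located minimum at ωB97M-V/def2-TZVP//B3LYP-D3(BJ)/def2-SVP in the gas phase.

The enthalpy of activation is the heat content of the saddle point minus that of the reactant, with zero-point and thermal terms included. For enthalpy the step has a 50.0 kcal/mol barrier in enthalpy above the reactant at its lowest located minimum at ωB97M-V/def2-TZVP//B3LYP-D3(BJ)/def2-SVP in the gas phase.

The harmonic treatment yields a 48.6 kcal/mol barrier in free energy (harmonic, 1 atm) above the reactant at its lowest located minimum at ωB97M-V/def2-TZVP//B3LYP-D3(BJ)/def2-SVP in the gas phase. Treating the low modes after Grimme yields a 48.9 kcal/mol barrier in free energy (low modes after Grimme, 1 atm) above the reactant at its lowest located minimum at ωB97M-V/def2-TZVP//B3LYP-D3(BJ)/def2-SVP in the gas phase.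

The standard state comes last. The harmonic treatment there gives a 48.6 kcal/mol barrier in free energy (harmonic, 1 M) above the reactant at its lowest located minimum at ωB97M-V/def2-TZVP//B3LYP-D3(BJ)/def2-SVP in the gas phase. The low-mode treatment there gives a 48.9 kcal/mol barrier in free energy (low modes after Grimme, 1 M) above the reactant at its lowest located minimum at ωB97M-V/def2-TZVP//B3LYP-D3(BJ)/def2-SVP in the gas phase.

Now where the step leads. The path ends with a reaction energy of -0.3 kcal/mol in electronic energy between the minima at the two ends of the path at ωB97M-V/def2-TZVP//B3LYP-D3(BJ)/def2-SVP in the gas phase. It also shows a reaction energy of -3.0 kcal/mol in electronic energy between the minima at the two ends of the path at B3LYP-D3(BJ)/def2-SVP in the gas phase. The separated products give a reaction energy of 1.8 kcal/mol in electronic energy between the separate, relaxed molecules of the two sides at ωB97M-V/def2-TZVP//B3LYP-D3(BJ)/def2-SVP in the gas phase. The blind forecast of -14.0 kcal/mol for the reaction energy in electronic energy between the separate, relaxed molecules of the two sides at ωB97M-V/def2-TZVP//B3LYP-D3(BJ)/def2-SVP in the gas phase lies 15.8 kcal/mol under the calculated value.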